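`COC(=O)[N-:2]/[N+:6](C)=[N:9]/C.N#CC[CH:5]=[CH2:4]`

Which bonds have to be made and broken among N2, N6, N9, C4 and C5 in `COC(=O)[N-:2]/[N+:6](C)=[N:9]/C.N#CC[CH:5]=[CH2:4]>>COC(=O)[N:2]1[N:6](C)[N:9](C)[C@@H:5](CC#N)[CH2:4]1`? The step drawn here, read from left to right, is a 1,3-dipolar cycloaddition of an azimine to an alkene.

Two bonds have to be made: N9-C5 and N2-C4. Each joins an end of one molecule to an end of the other. No bond breaks outright. N9-N6 drops to a single bond, and C5-C4 drops to a single bond.

What is the molecule that supplies the nitrogen atoms? The azimine `COC(=O)[N-:2]/[N+:6](C)=[N:9]/C` is a chain of three nitrogen atoms, N2, N6 and N9. As drawn, N2 carries the formal negative charge, N6 carries the formal positive charge, and N6 is double-bonded to N9. The molecule as a whole has no net charge.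

What sits on those three atoms? N2 bears a methoxycarbonyl group, attached through its carbonyl carbon. N6 bears a methyl group, and N9 bears another methyl group.

What is the other molecule? The alkene `N#CC[CH:5]=[CH2:4]` has its double bond at the end of the chain. C4 is a terminal methylene carbon with two hydrogens and no substituent. C5 carries one hydrogen and a cyanomethyl group, a methylene carbon linked to the cyano group.

Which end pairs with which? N9, with its methyl group, pairs with C5, the carbon that holds the cyanomethyl group. N2, with its methoxycarbonyl group, pairs with C4, the methylene end.

What is new in the product `COC(=O)[N:2]1[CH2:4][C@H:5](CC#N)[N:9](C)[N:6]1C`? It has a saturated five-membered ring of three nitrogen and two carbon atoms, and no formal charges remain. C5 is a stereocentre as drawn.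

The geometries come from B3LYP-D3(BJ)/def2-SVP; the barriers, electronic energies in the gas phase, count from the complex of the two partners. The two molecules first bind to a complex that lies 12.5 kcal/mol below them at B3LYP-D3(BJ)/def2-SVP; from the separated molecules the saddle point stands at 0.6 kcal/mol: the barriers here count from the complex, where the climb starts. One caution: in a basis of this size each partner borrows the other's basis functions once the two are close, which lowers the complex and the transition state by a few kcal/mol against the separated molecules (basis-set superposition). From B3LYP-D3(BJ)/def2-SVP to B3LYP-D3(BJ)/def2-TZVP this step's barrier goes from 13.1 kcal/mol to 16.2 kcal/mol: by +3.1 kcal/mol. That move has a median of +2.9 kcal/mol in its class (186 steps computed alike) and runs from +2.0 kcal/mol to +3.9 kcal/mol in eight of ten: this step lies inside that span. The barrier at B3LYP-D3(BJ)/def2-SVP with the class's median added came within 1.0 kcal/mol of the barrier at B3LYP-D3(BJ)/def2-TZVP in eight of ten or more of these steps: allow for as much on a next step of the class. This step's own sum, 16.0 kcal/mol, misses its barrier at B3LYP-D3(BJ)/def2-TZVP by 0.2 kcal/mol: within the allowance; taken as it is, the barrier at B3LYP-D3(BJ)/def2-SVP misses that at B3LYP-D3(BJ)/def2-TZVP by 3.1 kcal/mol; this step is itself among the 186 steps counted.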